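What does it cost to stitch these two molecules into one bridged ring? We write the step on the board: `Cl[C:9]1=[CH:4]C[CH:6]=[CH:5]1.Clc1ccccc1[CH:3]=[O:2]>>Clc1ccccc1[C@@H:3]1[C@@H:6]2C[C@@H:4]([C:9](Cl)=[CH:5]2)[O:2]1`. The step drawn here, read from left to right, is a hetero-Diels-Alder reaction of a diene with a heterodienophile. Partner A is `Cl[C:9]1=[CH:4]C[CH:6]=[CH:5]1`, which bears C4, C5, C6 and C9, and partner B is `[O:2]=[CH:3]c1ccccc1Cl`, which bears O2 and C3.

Let us read the drawing. Partner A is a five-membered ring, and its methylene links C4 and C6. Chlorine sits on C9, an inner carbon of the diene. In partner B, C3 carries a benzene ring with chlorine on the neighbouring ring carbon. Two bonds form: C6-C3 joins the ring carbon to the carbonyl carbon, and C4-O2 joins the other end of the diene to the oxygen. C3-O2 drops to a single bond, C6-C5 and C9-C4 drop to single bonds, and C5-C9 rises to a double bond.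

What does the saddle point look like? The reacting atoms form a ring of six atoms there, and its shape is exo. The optimised structure has 2.03 Å for C6-C3 and 1.97 Å for C4-O2 at the transition state. The product has a C6-C3 distance of 1.58 Å at the product end of the path and a C4-O2 distance of 1.45 Å.

A word on terms: by bond order is meant the Wiberg bond order in the IAO basis, by charge the IAO charge, at B3LYP-D3(BJ)/def2-SVP. How far has each forming bond come? C6-C3 stands at 52% of its change in bond order at the transition state, and C4-O2 stands at 45% of its change in bond order. The bond order of C4-O2 at the transition state, 0.41, is smaller than that of C6-C3, 0.49. And the carbonyl bond? Here we read a bond order of 1.35 for C3-O2 at the transition state. The transition state is central, and the path runs in one stage.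

What happens to the charge where oxygen meets carbon? We start from a charge of -0.16 e on C4 at the reactant end of the path and arrive at a charge of 0.01 e on C4 at the transition state. On the oxygen we start from a charge of -0.40 e on O2 at the reactant end of the path and arrive at a charge of -0.46 e on O2 at the transition state.

Now the cost. The level is ωB97M-V/def2-TZVP//B3LYP-D3(BJ)/def2-SVP in the gas phase, the energies are given in electronic energy with zero-point energy and a barrier is counted from the separated molecules, unless something else is named. The climb comes out as a barrier of 22.0 kcal/mol in electronic energy with zero-point energy above the separated molecules at ωB97M-V/def2-TZVP//B3LYP-D3(BJ)/def2-SVP in the gas phase.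

What does it take to bend each partner into shape? The electronic distortion energy of partner B at B3LYP-D3(BJ)/def2-SVP in the gas phase, 14.8 kcal/mol, is smaller than that of partner A, 25.0 kcal/mol. The 25.0 kcal/mol of electronic energy to distort partner A, the 14.8 kcal/mol of electronic energy to distort partner B and the electronic interaction energy of -22.9 kcal/mol between them add up to the barrier of 16.9 kcal/mol in electronic energy above the separated molecules at B3LYP-D3(BJ)/def2-SVP in the gas phase.

Where does the step end? The calculation closes it with a reaction energy of -7.4 kcal/mol in electronic energy with zero-point energy between the separate, relaxed molecules of the two sides at ωB97M-V/def2-TZVP//B3LYP-D3(BJ)/def2-SVP in the gas phase.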